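Let us put on the board what the forecaster could see, and what it could see nothing of. It had the two drawn structures. The reactant is `[H]/[N:1]=[CH:3]/[C:5](C)(C)[C:8](C)=O`. The product is `C[C:8](=O)[NH:1][CH:3]=[C:5](C)C`. It also had the list of bonds that change, and the level and medium. It had none of the calculation's numbers.

We read the drawings ourselves. In the reactant the imine nitrogen N1 is doubly bonded to C3, C3 is bonded to C5, and C5 carries two methyl groups and the acetyl carbon C8. In the product C8 sits on N1, and the double bond lies between C3 and C5. C8-C5 breaks. N1-C8 forms. N1-C3 drops to a single bond. C5-C3 rises to a double bond. The reacting atoms N1, C3, C5 and C8 make a ring of four atoms at the transition state.

Now the forecast. The forecaster reasoned that the lone pair on nitrogen could reach the carbonyl carbon only by closing a small ring, and it reasoned that this should cost more than an open addition. The forecaster argued that the carbonyl carbon would take the new bond readily, with its oxygen expected to take up negative charge. The forecaster thought the two methyl groups would support the developing double bond, and it thought that this should help the carbon-carbon bond to the acetyl group loosen. From these counterweights it expected a barrier that the ring closure raises and the carbonyl group tempers. On geometry, the forecaster expected the breaking bond to be moderately stretched. It expected the forming bond to be somewhat the shorter of the two, since the nitrogen was pictured as adding to the carbonyl carbon. The forecaster judged that both bonds would be partly made and partly broken, and it concluded that the transition state should be called central.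

We turn to the calculation, geometry before energy. The saddle point shows C8-C5 at 1.99 Å and N1-C8 at 1.61 Å at the transition state. A word on terms before we go on: by bond order is meant the Wiberg bond order in the IAO basis, by charge the IAO charge, at B3LYP-D3(BJ)/def2-SVP on the data set's geometries. For the two bonds of the migrating acetyl group the calculation gives C8-C5 with a bond order of 0.48 at the transition state and N1-C8 with a bond order of 0.72. For the other two edges of the ring it gives N1-C3 with a bond order of 1.63 and C5-C3 with a bond order of 1.20. On how far each has come: C8-C5 stands at 49% of its change in bond order, and N1-C8 stands at 62% of its change in bond order. As an average, the two forming and breaking bonds have made 55% of their change in bond order on average. The charges the calculation gives are 0.38 e on C8, -0.26 e on N1 and -0.09 e on C5.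

Now we need energies, and a convention for them: what follows is electronic energy at B3LYP-D3/TZVP in the gas phase wherever nothing else is named, with each barrier counted from the reactant as the data set optimised it on its own. The RGD1 data set reports no path followed from this saddle point at a DFT level; it assigned the saddle point to this reaction with a trained classifier; the energies, at B3LYP-D3/TZVP, are the set's own, and the bond orders and charges are ours, at B3LYP-D3(BJ)/def2-SVP on the set's geometries. The data set lists this step in the opposite direction: the side told here as the reactant is the one that it lists as the product, and the barrier told here is counted from the data set's own energies of the saddle point and of that side. For the acetyl shift the calculation gives a barrier in electronic energy at B3LYP-D3/TZVP in the gas phase (above the reactant as the data set optimised it on its own) that comes to 45.0 kcal/mol. Between the two sides it gives a reaction energy of -16.7 kcal/mol in electronic energy at B3LYP-D3/TZVP in the gas phase (between the molecules of the two sides, each as the data set optimised it on its own). For the way back it gives a reverse barrier of 61.7 kcal/mol in electronic energy at B3LYP-D3/TZVP in the gas phase (above the product as the data set optimised it on its own).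

That leaves the verdicts, item by item. On the barrier: the blind forecast of 35.0 kcal/mol for the barrier in electronic energy at B3LYP-D3/TZVP in the gas phase (above the reactant as the data set optimised it on its own) came out 10.0 kcal/mol too low. On the breaking bond: the blind forecast of 2.05 Å for C8-C5 at the transition state came out 0.06 Å too long, which counts as a hit. On the forming bond: the forecast of 1.85 Å for N1-C8 came out 0.24 Å too long. On the character of the saddle point: the blind forecast that the transition state would be central holds: this is a central transition state.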